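`Cn1cncc1[C@@H](OCc1ccc(C#N)cc1)c1cc[c:7]([C:8]#N)[c:5](-[c:4]2[cH:1]ccc[c:3]2[CH:2]=O)[cH:9]1`
`COc1ccc(-c2n3c(C)nnc3[c:17](C#N)[c:11](-[c:16]3[cH:10]cc[n:14]3[CH3:12])[cH:13]2)cc1OC`

The part that moves is the single bond C5-C4 of compound P, `Cn1cncc1[C@@H](OCc1ccc(C#N)cc1)c1cc[c:7]([C:8]#N)[c:5](-[c:4]2[cH:1]ccc[c:3]2[CH:2]=O)[cH:9]1`, and the single bond C16-C11 of compound Q, `COc1ccc(-c2n3c(C)nnc3[c:17](C#N)[c:11](-[c:16]3[cH:10]cc[n:14]3[CH3:12])[cH:13]2)cc1OC`. In compound P this bond joins a pair of six-membered benzene rings. Each shows a rotation about the bond between two aromatic rings, by way of the flat form. In compound Q the bond joins a five-membered pyrrole ring to a six-membered ring that carries a fused triazole ring and has a nitrogen at the fusion. Geometries and energies come from OrbMol v2, a neural network potential. The first task is to list the groups that flank each axis. Around C5-C4 of compound P, C7 bears a cyano group, C9 bears a hydrogen, C3 bears an acyl carbon and C1 bears a hydrogen. Next to the axis of compound Q, C17 bears a cyano group, C13 bears a hydrogen, N14 bears a methyl group and C10 bears a hydrogen. The comparison at the axis is direct: the ring bearing the cyano group has the same pair of neighbours in both molecules, and the partner rings part company. Compound P offers an aldehyde carbon on a six-membered ring, whereas compound Q offers a methylated ring nitrogen on a five-membered ring. Next comes the path of each rotation. In the flat form of compound P C7 lines up with C1, and C9 with C3. The twist of one ring against the other of compound P goes from about 55° at the outset to 3° at the top and to about 55° at the finish. C3-C2 of compound P turns as well on the way. At the top, where C7 of compound P meets C1, C8···H1 is down to 2.11 Å. The second molecule follows the same kind of path on its own pair of rings. At the top N14 of compound Q faces C13 and C10 faces C17. The twist of one ring against the other of compound Q reads 1° at the top, against about 45° at the outset and about 45° at the finish. On the edge where N14 of compound Q faces C13, the closest contact at the top is H12···H13 at 2.00 Å. That completes the geometry, and the energies follow. Numbers mean electronic energy, gas phase, with barriers from the starting form. The rotations require a climb of 15.3 kcal/mol to the saddle point for compound P and a barrier of 5.4 kcal/mol for compound Q. One starting conformer of each molecule was followed. Every bond stays in place from the outset to the finish. Counted from the start, the final form of compound P is 2.1 kcal/mol higher. The end of compound Q lies at 0.1 kcal/mol against the start, which counts as level. Compound Q passes over a barrier 9.9 kcal/mol lower than that of compound P. This comparison is one between whole structures. The molecules differ far from the axis too, and the barriers include those differences. Compound P carries a methylated imidazole ring and a cyanobenzyl ether on its methine carbon, whereas compound Q carries a phenyl ring with a pair of methoxy groups and a methyl group on its triazole ring. One saddle point was located for each molecule, and no further one was sought. Every figure above belongs to the single path traced for each molecule. The potential's training target was ωB97M-V/def2-TZVPD, which it reproduces approximately.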